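In `c1ccc([C:2]#[N+:7][S-:3])cc1` a phenyl ring sits on C2, and C2 is joined by a triple bond to N7. N7 carries a formal positive charge and is bonded to S3, which carries a formal negative charge and no substituent at all. C2 and S3 thus stand at the two ends of a three-atom chain, with N7 between them. In `Fc1ccc([C:8]#[CH:1])cc1` the two reacting atoms are the carbons of the triple bond: C8 bears the fluorophenyl ring, with the fluorine para to the alkyne, and C1 carries only a hydrogen. Each end of the chain must bond to one alkyne carbon, and each product as drawn holds a five-membered ring with one sulfur and one nitrogen.

There are two ways to pair these atoms. One goes by the name substituted carbon at carbon: `c1ccc([C:2]#[N+:7][S-:3])cc1.Fc1ccc([C:8]#[CH:1])cc1>>Fc1ccc(-[c:8]2[c:2](-c3ccccc3)[n:7][s:3][cH:1]2)cc1`. In it C2-C8 forms and S3-C1 forms, and the two aryl rings end up on neighbouring ring carbons. The other goes by the name substituted carbon at sulfur: `c1ccc([C:2]#[N+:7][S-:3])cc1.Fc1ccc([C:8]#[CH:1])cc1>>Fc1ccc(-[c:8]2[s:3][n:7][c:2](-c3ccccc3)[cH:1]2)cc1`. In it C2-C1 forms and S3-C8 forms. The fluorophenyl ring then stands next to sulfur, and the carbon with the hydrogen lies between the two aryl-bearing carbons.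

The forecaster reasoned that two aryl rings on neighbouring carbons would press on each other in the forming ring of the transition state. The forecaster judged that the bond to sulfur would tolerate a neighbouring aryl ring, and that the two rings would sit apart in the other orientation. The forecaster assumed that the carbon-carbon bond would form ahead of the carbon-sulfur bond. It reasoned that partial radical or anionic character would then gather on the alkyne carbon still unbonded, and that the fluorophenyl ring on C8 would spread this character better than a bare terminal carbon could. The forecaster expected that the substituted carbon at sulfur path would have the lower barrier. The forecaster judged that the gap would be moderate, since the two ends of the chain should differ only weakly and the fluorophenyl ring should polarise only weakly.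

Unless something else is named, barriers are counted from the separated molecules and given in electronic energy, in the gas phase, at ωB97M-V/def2-TZVP//B3LYP-D3(BJ)/def2-SVP. The blind forecast that the substituted carbon at sulfur path would have the lower barrier does not hold: the barrier in electronic energy above the separated molecules at ωB97M-V/def2-TZVP//B3LYP-D3(BJ)/def2-SVP in the gas phase on the substituted carbon at carbon path, 9.7 kcal/mol, is lower than that on the substituted carbon at sulfur path, 11.9 kcal/mol. For the size of the separation, the blind forecast of 2.5 kcal/mol for the gap by which the substituted carbon at sulfur path would lie below the other, both barriers taken in electronic energy above the separated molecules at ωB97M-V/def2-TZVP//B3LYP-D3(BJ)/def2-SVP in the gas phase, came out 4.7 kcal/mol too large.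

The two saddle points can now be read bond by bond. By bond order is meant the Wiberg bond order in the IAO basis, at B3LYP-D3(BJ)/def2-SVP. For the pair C2-C8 and S3-C1, C2-C8 stands at 17% of its change in bond order at the transition state of the substituted carbon at carbon path, and S3-C1 stands at 26% of its change in bond order. By this measure, the forecaster's assumption that the carbon-carbon bond would form ahead of the carbon-sulfur bond does not hold on this path. The other orientation has the pair C2-C1 and S3-C8: C2-C1 stands at 21% of its change in bond order at the transition state of the substituted carbon at sulfur path, and S3-C8 stands at 14% of its change in bond order. On the position of these saddle points along the reaction, the transition state is early in both paths. Set side by side, the two paths are about the same in the mean share of their change in bond order that the two forming bonds have made and the synchronicity, all at the transition state.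

The verdict on the fork rests on the two barriers. The substituted carbon at carbon path is favoured over the substituted carbon at sulfur path, of the paths computed, and the barrier in electronic energy above the separated molecules at ωB97M-V/def2-TZVP//B3LYP-D3(BJ)/def2-SVP in the gas phase of the substituted carbon at carbon path lies 2.2 kcal/mol below that of the substituted carbon at sulfur path. The two products are isomers with the same ring atoms in a different order. For these two rings, the reaction energy in electronic energy between the separate, relaxed molecules of the two sides at ωB97M-V/def2-TZVP//B3LYP-D3(BJ)/def2-SVP in the gas phase on the substituted carbon at sulfur path, -85.9 kcal/mol, and that on the substituted carbon at carbon path, -84.9 kcal/mol, are about the same. The geometry's own level gives a second pair of barriers: the barrier in electronic energy above the separated molecules at B3LYP-D3(BJ)/def2-SVP in the gas phase on the substituted carbon at sulfur path, 6.9 kcal/mol, and that on the substituted carbon at carbon path, 6.1 kcal/mol, are about the same.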